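Two new bonds have to be made in `C[N:6]=[N+:1]=[N-:5].COc1ccc([N:3]=[C:8]=O)cc1>>COc1ccc(-[n:3]2[n:5][n:1][n:6](C)[c:8]2=O)cc1`: N6-C8 and N5-N3. Nothing is drawn as breaking outright, yet N6-N1, N1-N5 and C8-N3 are double bonds in the drawn partners, and we need to keep our eye on them too. As drawn, from left to right, this step is a 1,3-dipolar cycloaddition of an organic azide to an isocyanate. Partner A is `C[N:6]=[N+:1]=[N-:5]`, which bears N1, N5 and N6, and partner B is `COc1ccc([N:3]=[C:8]=O)cc1`, which bears N3 and C8. N6 carries a methyl group, N3 carries the methoxy-bearing aryl ring, and C8 keeps its oxygen. The new ring has five atoms: N3, N5, N1, N6 and C8.

Let us put our questions on the board. How long are the two new bonds at the saddle point, and which of them has come further? What happens to the drawn double bonds? Which partner gives up electrons? What does it cost to bend each partner into shape, and how high is the barrier?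

In the calculation, the saddle point has a single imaginary frequency of 364i cm-1. The optimised structure there has lengths of 1.75 Å for N6-C8 and 2.39 Å for N5-N3 at the transition state. At the other end of the path we find an N6-C8 distance of 1.39 Å at the product end of the path and an N5-N3 distance of 1.36 Å.

To weigh the progress of each bond, we note that the bond orders are of Wiberg's kind, in the IAO basis and the charges are IAO charges, at B3LYP-D3(BJ)/def2-SVP. At the transition state, N6-C8 is further along than N5-N3, because the bond order of N5-N3 at the transition state, 0.19, is smaller than that of N6-C8, 0.53. N6-C8 has covered 48% of the way to its product bond order at the transition state, and N5-N3 has covered 16% of the way to its product bond order. On average the two forming bonds stand at 32% of their change in bond order; this is an early transition state. The path has a single stage, with a synchronicity of 0.51 at the transition state.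

What of the drawn double bonds? The saddle point shows N6-N1 with a bond order of 1.38 at the transition state, N1-N5 with a bond order of 2.26 and C8-N3 with a bond order of 1.62.

Now the electrons. On partner A we set N6 with a charge of -0.28 e at the reactant end of the path beside N6 with a charge of -0.12 e at the transition state. On partner B we set N3 with a charge of -0.28 e at the reactant end of the path beside N3 with a charge of -0.37 e at the transition state.

Next we turn to energies. Here the level is ωB97M-V/def2-TZVP//B3LYP-D3(BJ)/def2-SVP in the gas phase, energies are told in electronic energy and a barrier is measured from the complex of the two partners, save where something else is named. What does the bending cost? The electronic distortion energy of partner B at B3LYP-D3(BJ)/def2-SVP in the gas phase, 27.0 kcal/mol, is larger than that of partner A, 16.1 kcal/mol. Against that cost stands an electronic interaction energy of -25.0 kcal/mol between the two distorted partners at the transition state at B3LYP-D3(BJ)/def2-SVP in the gas phase.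

How high is the step? The calculation gives a 25.2 kcal/mol barrier in electronic energy above the complex of the two partners at ωB97M-V/def2-TZVP//B3LYP-D3(BJ)/def2-SVP in the gas phase. And where does it end? The path closes with a reaction energy of -29.0 kcal/mol in electronic energy between the minima at the two ends of the path at ωB97M-V/def2-TZVP//B3LYP-D3(BJ)/def2-SVP in the gas phase.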